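`C1CCC[C:9](=[O+:8][O-:2])CC1.C[OH:1]`

Which of the bonds C9-O1, O2-H1 and O1-H1 are made and which are broken in `C1CCC[C:9](=[O+:8][O-:2])CC1.C[OH:1]>>C[O:1][C:9]1([O:8][OH:2])CCCCCC1`? The step drawn here, read from left to right, is an addition of the O-H bond of a single water or alcohol molecule across a carbonyl oxide, computed in the gas phase. C9-O1 and O2-H1 are new on the product side, and O1-H1 is gone. The left side holds two molecules. The carbonyl oxide `[O-:2][O+:8]=[C:9]1CCCCCC1` is built on a ring of seven carbon atoms. One of these ring atoms, C9, bears no hydrogen: two of its bonds go to methylene carbons of the ring, and a double bond joins it to O8. O8 carries a formal positive charge and is bonded to the terminal oxygen O2, which carries a formal negative charge. The second molecule, `C[OH:1]`, is methanol, in which O1 bears a methyl group and H1. The right side holds one molecule, `C[O:1][C:9]1([O:8][OH:2])CCCCCC1`, with no formal charges. H1 passes from O1 to O2, and C9-O8 drops to a single bond. C9 now has four single bonds, to O1, to O8 and to the two ring methylene carbons. O1 is the oxygen of a methoxy group on C9, and O8, O2 and H1 make up a hydroperoxy group on the same carbon. One set of geometries, optimised at B3LYP-D3(BJ)/def2-SVP, serves both levels; by reaction energy is meant the difference between the separate, relaxed molecules of the two sides; the comparison is of electronic energies in the gas phase. At B3LYP/def2-SVP this step's reaction energy is -35.4 kcal/mol; at B3LYP-D3(BJ)/def2-SVP it is -41.0 kcal/mol; the shift is -5.6 kcal/mol. For this class (95 counted steps), the median shift is -4.5 kcal/mol, with eight of ten between -6.9 kcal/mol and -2.8 kcal/mol; among those counted, this step lies inside that span. Given a further step of the class, take 4.5 kcal/mol off its reaction energy at B3LYP/def2-SVP to estimate the one at B3LYP-D3(BJ)/def2-SVP, give or take 2.4 kcal/mol (how far the span above reaches from its median); the margin is on the shift between the two levels alone, not on how accurate either level is. Applied to this step, the rule turns -35.4 kcal/mol into -39.9 kcal/mol (less 4.5 kcal/mol), where B3LYP-D3(BJ)/def2-SVP gives -41.0 kcal/mol, a gap of 1.1 kcal/mol, inside the margin.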